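Question: for the reaction `[O:8]=[CH2:1].NN(O)[NH:7][CH3:6]>>[CH3:1][OH:8].NN(O)[N:7]=[CH2:6]`, what would one forecast from the structures alone for the barrier, for the lengths of C1-H7 and H6-C6 at the transition state and for the position of that transition state, and what does the calculation give?

The forecaster thought at once of a double hydrogen transfer with the two hydrogens sent to the mismatched ends of the carbonyl group. It reasoned that the hydrogen on nitrogen is protic in character and goes to the carbonyl carbon. It reasoned likewise that the hydrogen on carbon is hydridic in character and goes to the oxygen. The forecaster argued that the opposite pairing would suit the polarity, so the barrier here should stand clearly above that of a matched transfer. Two things were expected to take something off the cost. The forecaster judged the bond from nitrogen to its hydrogen to be weakened by the neighbouring nitrogen with its amino and hydroxy groups. It thought, too, that attraction between the two partners should count in favour when the energy is taken from the separate molecules. For the geometry, the forecaster expected the hydrogen from the weakened bond to be substantially handed over to carbon. It pictured the bond from the methyl carbon to its hydrogen as only moderately stretched. The forecaster assumed a small change in energy between the two sides, and it concluded that the transition state would be central.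

Read off the drawings, the reactants are formaldehyde, `[O:8]=[CH2:1]`, and the hydrogen donor `NN(O)[NH:7][CH3:6]`. The products are `[CH3:1][OH:8]` and `NN(O)[N:7]=[CH2:6]`. C1-H7 forms and O8-H6 forms, while H7-N7 breaks and H6-C6 breaks. C6-N7 rises to a double bond, and C1-O8 drops to a single bond. At the transition state the reacting atoms form a ring of six atoms.

Bond orders (Wiberg, IAO basis) and IAO charges are ours, at B3LYP-D3(BJ)/def2-SVP on the geometries of the RGD1 data set. The saddle point and the energies are that set's own: electronic energies at B3LYP-D3/TZVP in the gas phase, each side as the set optimised it, each molecule on its own. The set assigned the saddle point to this reaction with a trained classifier, and it reports no path followed from it at a DFT level.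

The geometry comes next, beginning with the hydrogen that leaves nitrogen. The optimised saddle point has C1-H7 measuring 1.35 Å at the transition state, opposite H7-N7 measuring 1.28 Å. On this carbon-hydrogen distance: the forecast of 1.40 Å for C1-H7 came out 0.05 Å too long, which counts as a hit. The other hydrogen sits between carbon and oxygen, with H6-C6 measuring 1.36 Å and O8-H6 measuring 1.21 Å. The forecast of 1.30 Å for H6-C6 came out 0.06 Å too short, which counts as a hit.

How far has each bond come in bond order? For the two new bonds, C1-H7 has made 46% of its change in bond order, and O8-H6 has made 54% of its change in bond order. For the two bonds that break, H7-N7 has made 47% of its change in bond order, and H6-C6 has made 55% of its change in bond order. Over the whole set, the four forming and breaking bonds have made 50% of their change in bond order on average, and the calculation assigns a synchronicity of 0.95 at the transition state. As to where the saddle point lies between the two sides, the blind forecast that the transition state would be central holds: the saddle point is central.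

The energies close the answer. The two sides differ by a reaction energy of 1.8 kcal/mol. The back reaction has a reverse barrier of 44.6 kcal/mol above the separate products. In the forward direction the computed result is a barrier of 46.4 kcal/mol above the separate reactants. For this last quantity, the blind forecast of 48.0 kcal/mol for the barrier came out 1.6 kcal/mol too high, which counts as a hit.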